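Looking at `COC(=O)C[C:6]#[N+:2][S-:4].C[C:1]#[C:9]C(F)(F)F>>COC(=O)C[c:6]1[n:2][s:4][c:9](C(F)(F)F)[c:1]1C`, the forecaster pictured a reactive, short-lived molecule meeting an activated triple bond. As drawn, from left to right, this step is a 1,3-dipolar cycloaddition of a nitrile sulfide to an alkyne. Partner A is `COC(=O)C[C:6]#[N+:2][S-:4]`, which bears N2, S4 and C6, and partner B is `C[C:1]#[C:9]C(F)(F)F`, which bears C1 and C9.

In partner A, N2 stands between C6 and S4, and C6 carries the methylene with the ester group. In partner B, the triple bond runs between C1 and C9, with the methyl group on C1 and the trifluoromethyl group on C9. Two bonds form, C6-C1 and S4-C9, and the drawing shows nothing breaking. The product is a five-membered ring with the ester side chain, the methyl group and the trifluoromethyl group on its carbons.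

The forecaster reasoned that the trifluoromethyl group would pull down the empty orbitals of partner B and tighten their contact with the filled orbitals of partner A. It judged the height of the barrier from that pairing of a reactive molecule with an activated alkyne. The forecaster reasoned that closing the ring would release a great deal of energy, and it expected an early saddle point with both new bonds still long. The forecaster judged C6 the more electrophilic end of partner A and reasoned that negative charge would sit poorly on C1, so it expected the C6-C1 contact to be the tighter of the two. The forecaster reasoned that large, soft sulfur would bond over a longer distance, and that the trifluoromethyl group beside C9 would keep the S4-C9 contact longer still.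

Now to what the calculation gives. Unless something else is named, an energy here is an electronic energy at M06-2X/def2-TZVP on geometries from B3LYP-D3(BJ)/def2-SVP in the gas phase, and a barrier is counted from the separated molecules. A first figure for the climb is a 6.0 kcal/mol barrier in electronic energy above the separated molecules at B3LYP-D3(BJ)/def2-SVP in the gas phase. The 12.1 kcal/mol of electronic energy to distort partner A, the 10.2 kcal/mol of electronic energy to distort partner B and the electronic interaction energy of -16.3 kcal/mol between them add up to the barrier of 6.0 kcal/mol in electronic energy above the separated molecules at B3LYP-D3(BJ)/def2-SVP in the gas phase. As for what each molecule pays to reach the saddle point, the electronic distortion energy of partner A at B3LYP-D3(BJ)/def2-SVP in the gas phase, 12.1 kcal/mol, is larger than that of partner B, 10.2 kcal/mol. Then comes the second figure for the climb, a 12.0 kcal/mol barrier in electronic energy above the separated molecules at M06-2X/def2-TZVP//B3LYP-D3(BJ)/def2-SVP in the gas phase. The blind forecast of 13.0 kcal/mol for the barrier in electronic energy above the separated molecules at M06-2X/def2-TZVP//B3LYP-D3(BJ)/def2-SVP in the gas phase came out 1.0 kcal/mol too high, which counts as a hit. For the whole step, the calculation arrives at a -83.2 kcal/mol reaction energy in electronic energy between the separate, relaxed molecules of the two sides at M06-2X/def2-TZVP//B3LYP-D3(BJ)/def2-SVP in the gas phase.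

Take the carbon-carbon contact: the optimised structure has C6-C1 measuring 2.41 Å at the transition state, and the path ends with C6-C1 measuring 1.44 Å at the product end of the path. The blind forecast of 2.20 Å for C6-C1 at the transition state came out 0.21 Å too short. On the sulfur side, the same structure has S4-C9 measuring 2.69 Å, and the path closes with S4-C9 measuring 1.73 Å at the product end of the path. The blind forecast of 2.45 Å for S4-C9 at the transition state came out 0.24 Å too short.

Next, the electrons. The charges are IAO charges and the bond orders are of Wiberg's kind, in the IAO basis, at B3LYP-D3(BJ)/def2-SVP. Turning to the orbitals of the two molecules, the gap from the HOMO of partner B to the LUMO of partner A at B3LYP-D3(BJ)/def2-SVP, 7.7 eV, is larger than the gap from the HOMO of partner A to the LUMO of partner B at B3LYP-D3(BJ)/def2-SVP, 5.9 eV. Between the partners, partner A has given up 0.11 e of charge at the transition state, and partner B has taken up 0.11 e of charge at the transition state.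

The new contacts carry a bond order of 0.20 for C6-C1 at the transition state and a bond order of 0.21 for S4-C9. The bonds already there stand at a bond order of 2.21 for C6-N2 and a bond order of 2.54 for C1-C9. Set against the finished ring, C6-C1 has covered 16% of the way to its product bond order, and S4-C9 has covered 18% of the way to its product bond order. On average the two forming bonds stand at 17% of their change in bond order. The structure has a synchronicity of 0.95 at the transition state, and at the transition state, S4-C9 and C6-C1 are about equally far along. The path has a single stage.

The remaining question is where the saddle point lies on the way from the two molecules to the ring. The blind forecast that the transition state would be early holds: the saddle point is early.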